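Which groups sit at the reacting atoms of the azimine `C/[N:9]=[N+:5](\C)[N-:3]C(=O)C(F)(F)F`? Three nitrogens form a chain. N3, at one end, carries the formal negative charge and a trifluoroacetyl group, attached through its carbonyl carbon. N5, in the middle, carries the formal positive charge and a methyl group. N9, at the other end, carries the second methyl group and is double-bonded to N5.

And what sits on the other molecule, `CC(=O)O[CH:4]=[CH2:2]`? This is vinyl acetate. C4 carries one hydrogen and the acetoxy group, attached through its single-bonded oxygen. C2 is a methylene end with two hydrogens. C2 and C4 share the double bond.

How does the whole reaction look as drawn? It is `C/[N:9]=[N+:5](\C)[N-:3]C(=O)C(F)(F)F.CC(=O)O[CH:4]=[CH2:2]>>CC(=O)O[C@H:4]1[N:3](C(=O)C(F)(F)F)[N:5](C)[N:9](C)[CH2:2]1`.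

As drawn, from left to right, this step is a 1,3-dipolar cycloaddition of an azimine to an alkene.

Which new bonds link the two molecules? N3-C4 forms between the nitrogen bearing the trifluoroacetyl group and the carbon bearing the acetoxy group. N9-C2 forms between the nitrogen bearing a methyl group and the methylene end.

What becomes of the two double bonds? N9-N5 drops to a single bond, and C2-C4 drops to a single bond.

What is new in the product, `CC(=O)O[C@@H:4]1[CH2:2][N:9](C)[N:5](C)[N:3]1C(=O)C(F)(F)F`? It has a five-membered ring of three nitrogens and two carbons, and it carries no formal charges. C4 is now a stereocentre, bearing a hydrogen, the acetoxy group and a bond to N3. C2 is now a ring methylene bonded to N9.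

B3LYP-D3(BJ)/def2-SVP for energies, geometries and harmonic frequencies alike, ideal gases at 298.15 K and 1 atm each; in this class two molecules meet at the saddle point, and barriers count from the separated molecules. A Gibbs free energy of activation adds to the electronic barrier the changes in zero-point energy, thermal enthalpy and, times minus the temperature, entropy. In electronic energy the barrier is 6.1 kcal/mol, in free energy 22.3 kcal/mol: this step's correction comes to +16.2 kcal/mol. The entropy term alone comes to +15.4 kcal/mol: at the saddle point two molecules move as one unit, and free motion has turned into vibration. +15.4 kcal/mol is the median correction over 198 of the class's steps, and +14.1 kcal/mol to +16.4 kcal/mol holds four in five of them; the step told here lies inside that range. On a further step of the class add 15.4 kcal/mol to the electronic barrier and keep a margin of 1.3 kcal/mol: that held in at least four of five counted steps. 6.1 kcal/mol plus 15.4 kcal/mol makes 21.5 kcal/mol; computed: 22.3 kcal/mol; the gap, 0.8 kcal/mol, lies inside the margin. This step's electronic barrier is better taken from ωB97M-V/def2-TZVP, which on the same geometries gives 15.5 kcal/mol.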